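What exactly changes in this step, and what can I carry over to a further one?

Start with what sits at the reacting atoms in the drawing: `c1cc(-c2cc[n:5][c:6]([N:1]=[N+:7]=[N-:3])c2)co1>>c1cc(-c2cc[n:5]3[n:3][n:7][n:1][c:6]3c2)co1`.

The step drawn here, read from left to right, is an azide-tetrazole ring closure.

The left-hand molecule is a pyridine. Its ring nitrogen is N5, which carries no substituent, and the ring carbon next to it, C6, carries an azide group. That group is a chain of three nitrogens, N1, N7 and N3, with N1 bonded to C6 and N3 at the free end. N7 bears a formal plus charge and N3 a formal minus charge. The carbon across the six-membered ring from N5 carries a furan ring.

The right-hand molecule is a fused bicycle with the furan ring as its substituent. N5-N3 is the new bond, and the drawing shows no bond gone. This bond closes a five-membered ring of N5, N3, N7, N1 and C6, four nitrogens and one carbon, which shares the C6-N5 edge with the six-membered ring. N5 now has three ring bonds and stands at the ring fusion beside C6. The product is drawn with no formal charges.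

The comparison is of electronic energies in the gas phase; reaction energies are differences between the reactant and the product, each at its lowest located minimum; the geometries come from B3LYP-D3(BJ)/def2-SVP and stay the same at both levels.

At M06-2X/def2-TZVP this step's reaction energy is -2.2 kcal/mol; at ωB97M-V/def2-TZVP it is -4.4 kcal/mol, a shift of -2.2 kcal/mol.

Within the class, over 401 counted steps, the shift has its median at -2.4 kcal/mol; -2.9 kcal/mol to -2.2 kcal/mol holds eight of ten; among those counted, this step lies at the upper end of that span.

As to a further step of the class, take 2.4 kcal/mol off its reaction energy at M06-2X/def2-TZVP to estimate the one at ωB97M-V/def2-TZVP, allowing 0.5 kcal/mol, as far as that span reaches from the median; what the margin covers is the shift's spread among the counted steps, not the error of either level.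

On this step: -2.2 kcal/mol less 2.4 kcal/mol gives -4.6 kcal/mol, against -4.4 kcal/mol at ωB97M-V/def2-TZVP; the difference, 0.2 kcal/mol, is inside the margin.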